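We start at the reactant end of the path, with the two molecules drawn side by side: `CCC/[C:5](C)=[S+:1]/[O-:9].COC(=O)[CH:7]=[CH2:4]>>CCC[C@:5]1(C)[S:1][O:9][C@@H:7](C(=O)OC)[CH2:4]1`. The step drawn here, read from left to right, is a 1,3-dipolar cycloaddition of a sulfine (a thiocarbonyl oxide) to an alkene.

Let us take the first molecule. C5 carries a methyl group and a propyl chain and is drawn with a double bond to S1. S1 carries the formal positive charge and a single bond to O9, and O9 carries the formal negative charge. So three atoms in a row, C5, S1 and O9, make up the dipole, with C5 and O9 as its two ends.

Now we turn to the second molecule. It has a double bond between C7 and C4; C7 bears the methyl ester group, and C4 is a methylene end.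

In the drawn product, C5 is bonded to C4 and O9 is bonded to C7, so two bonds form: C5-C4 and O9-C7. C5-S1 drops to a single bond, and C4-C7 drops to a single bond. The formal charges are gone from the drawing. The product is a five-membered ring, running from C5 through S1, O9, C7 and C4 and back to C5. In it, C5 and C7 each hold four different substituents.

Three things are open between these drawings: the height of the climb, the place of its top, and the manner in which the bonds change. We need two conventions to talk about them. For what comes, energies are given in electronic energy at B3LYP-D3(BJ)/def2-SVP in the gas phase, unless something else is named, and a barrier is counted from the complex of the two partners. Likewise, by bond order is meant the Wiberg bond order in the IAO basis.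

We look at the pair C5 and C4, and at the pair O9 and C7. 2% into the stretch of the path in which the bonds change, the electronic energy at B3LYP-D3(BJ)/def2-SVP in the gas phase stands at 8.3 kcal/mol above the complex of the two partners; C5-C4 is 2.69 Å long (bond order 0.06), O9-C7 is 2.65 Å long (0.05).

What does the top of the climb cost? The calculation finds a 19.1 kcal/mol barrier in electronic energy above the complex of the two partners at B3LYP-D3(BJ)/def2-SVP in the gas phase. Beside it stands a 27.7 kcal/mol barrier in electronic energy above the complex of the two partners at ωB97M-V/def2-TZVP//B3LYP-D3(BJ)/def2-SVP in the gas phase.

Where does that top lie? The transition state lies at 48% of the stretch of the path in which the bonds change. Judged by how far the bond changes have come, the transition state is early.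

Do the bonds change in one stage or in several? Along the path the bonds change in one stage.

Where does each of the two new bonds reach the midpoint of its change? C5-C4 reaches half of its change at 51% of the stretch of the path in which the bonds change, and O9-C7 reaches half of its change at 62% of that stretch.

We return once more to C5-C4 and O9-C7. 96% into the stretch of the path in which the bonds change, the electronic energy at B3LYP-D3(BJ)/def2-SVP in the gas phase stands at 13.1 kcal/mol below the complex of the two partners; C5-C4 is 1.61 Å long (bond order 0.95), O9-C7 is 1.65 Å long (0.85). The point at 96% of that stretch is not the path's end: its energy stands 11.9 kcal/mol above the minimum at the product end of the path. The step has a reaction energy in electronic energy between the minima at the two ends of the path at B3LYP-D3(BJ)/def2-SVP in the gas phase that comes to -25.0 kcal/mol. The path computed for this step runs through the exo saddle point. Oxidised sulfur needs a larger basis than def2-SVP. On the same geometries the more reliable ωB97M-V/def2-TZVP gives this step a reaction energy of -20.9 kcal/mol.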